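How does `COC(=O)[N+:9](=[O:1])[O-:3]` add across the triple bond of `[CH:8]#[C:2]OC`, and how hard is that addition?

Begin with the ring of atoms in which the bonds change. It has five members: O1, N9 and O3 come from `COC(=O)[N+](=O)[O-]`, while C2 and C8 come from `C#COC`. Let us label the atoms and read each structure in turn. In `COC(=O)[N+:9](=[O:1])[O-:3]`, N9 carries the methoxycarbonyl group and two oxygens. O1 is drawn with a double bond to N9, and O3 is drawn with a single bond to N9. O3 has a formal negative charge and N9 a formal positive one. In `CO[C:2]#[CH:8]`, the triple bond joins C2, which bears the methoxy group, to C8, which bears a hydrogen.

Now look at the other end of the reaction, `COC(=O)[N:9]1[O:1][CH:8]=[C:2](OC)[O:3]1`. The ring is closed there: O1 is bonded to C8, O3 is bonded to C2, and N9 is bonded to both oxygens and to the methoxycarbonyl group. The formal charges are gone from the drawing. Comparing the two ends tells us what must happen. Two bonds form, O1-C8 and O3-C2. O1-N9 drops to a single bond, and C8-C2 is drawn as a double bond in the ring.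

That leaves several open questions. How high is the barrier? Where on the path does the transition state lie? Do the two new bonds change together or one after the other? Does the path have one stage or more?

To answer them, we walk the path from the reactant end, and we need two conventions for the walk. The level is B3LYP-D3(BJ)/def2-SVP in the gas phase and the energies are given in electronic energy, unless something else is named; a barrier is counted from the complex of the two partners. Bond orders are Wiberg bond orders in the IAO basis and charges are IAO charges.

Keep your eye on the two gaps between the oxygens and the carbons of the triple bond. 3% into the stretch of the path in which the bonds change, the electronic energy at B3LYP-D3(BJ)/def2-SVP in the gas phase stands at 13.2 kcal/mol above the complex of the two partners; O1-C8 is 2.42 Å long (bond order 0.06), O3-C2 is 2.49 Å long (0.05).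

Next comes the top of the climb. Where on the path does it lie? The transition state lies at 45% of the stretch of the path in which the bonds change, and judged by how far the bond changes have come, the transition state is early.

Now for its height. The calculation places this top at a 26.5 kcal/mol barrier in electronic energy above the complex of the two partners at B3LYP-D3(BJ)/def2-SVP in the gas phase. Right beside it comes a 31.6 kcal/mol barrier in electronic energy above the complex of the two partners at ωB97M-V/def2-TZVP//B3LYP-D3(BJ)/def2-SVP in the gas phase.

Then take the two new bonds one at a time and ask where each one reaches the middle of its own change. O1-C8 reaches half of its change at 50% of the stretch of the path in which the bonds change, and O3-C2 reaches half of its change at 58% of that stretch.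

Now move on to the product side of the top and look at the same two gaps again, with the drawn ring in mind. 74% into the stretch of the path in which the bonds change, the electronic energy at B3LYP-D3(BJ)/def2-SVP in the gas phase stands at 10.1 kcal/mol above the complex of the two partners; O1-C8 is 1.67 Å long (bond order 0.81), O3-C2 is 1.80 Å long (0.65).

One question remains, the shape of the whole path, and here the path runs in one stage.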